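What actually changes in this addition to a triple bond when a 3-chlorophenyl ring is swapped for a pentafluorophenyl ring?

Let us go slowly, and begin with what stays the same. The partner `CSO` is the same in both reactions, and both alkynes carry the same carbon with two methyl groups beside the triple bond. Here is the pentafluorophenyl member, `CC(C)(c1c(F)c(F)c(F)c(F)c1F)[C:2]#[CH:9].C[S:5][OH:6]>>CC(C)(c1c(F)c(F)c(F)c(F)c1F)/[CH:2]=[CH:9]/[S@:5](C)=[O:6]`, and here is the 3-chlorophenyl member, `CC(C)(c1cccc(Cl)c1)[C:2]#[CH:9].C[S:5][OH:6]>>CC(C)(c1cccc(Cl)c1)/[CH:2]=[CH:9]/[S@:5](C)=[O:6]`. Read the labels in either drawing: S5 bonds to the end carbon C9, H6 leaves O6, and H6 bonds to C2. C2-C9 is a triple bond on the left and a double bond on the right, and S5-O6 goes from a single bond to a double bond.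

Only the ring differs: five fluorine atoms in one member, one chlorine atom in the other. The ring stands on the carbon bonded to C2. No ring atom gains or loses a bond, and the change lies beyond the atoms next to the reacting ones.

Two questions are open, then. What does the swap do to the barrier? And what does it do to the bonds at the transition state?

Take the barrier. Unless something else is named, an energy here is an electronic energy at ωB97M-V/def2-TZVP on geometries from B3LYP-D3(BJ)/def2-SVP in the gas phase and a barrier is counted from the separated molecules. Each member has its own barrier, and going from the 3-chlorophenyl member to the pentafluorophenyl member lowers the barrier in electronic energy above the separated molecules at ωB97M-V/def2-TZVP//B3LYP-D3(BJ)/def2-SVP in the gas phase by 1.6 kcal/mol, from 14.7 kcal/mol to 13.1 kcal/mol.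

Now look at each transition state. By bond order is meant the Wiberg bond order in the IAO basis, at B3LYP-D3(BJ)/def2-SVP. The ring stands on the side of C2, and there C2-H6 forms. The hydrogen of that bond comes from O6-H6, which breaks. How do these two bonds stand in each member? At the transition state of the 3-chlorophenyl member, O6-H6 and C2-H6 are about equally far along. Turning to the other ring, O6-H6 and C2-H6 are about equally far along at the transition state of the pentafluorophenyl member.

The third bond, C9-S5, forms at the other end of the triple bond. How do the two members compare once all three bonds are in view? In the calculation, the two members are about the same in the C2-H6 distance, the C9-S5 distance, the O6-H6 distance, the mean share of their change in bond order that the three forming and breaking bonds have made and the synchronicity, all at the transition state.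

Where does each reaction end? The reaction energy in electronic energy between the separate, relaxed molecules of the two sides at ωB97M-V/def2-TZVP//B3LYP-D3(BJ)/def2-SVP in the gas phase for the 3-chlorophenyl member, -31.3 kcal/mol, and that for the pentafluorophenyl member, -32.2 kcal/mol, are about the same.

One thing remains, the barrier taken from the energies of the geometry optimisation itself: the barrier in electronic energy above the separated molecules at B3LYP-D3(BJ)/def2-SVP in the gas phase for the pentafluorophenyl member, 6.5 kcal/mol, is lower than that for the 3-chlorophenyl member, 8.5 kcal/mol.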